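Let us begin with the frontier orbitals, and for that you need to meet the two molecules: partner A is `O=[C:8]=[C:5](F)F`, which bears C5 and C8, and partner B is `[CH:6]#[C:2]Cc1ccoc1`, which bears C2 and C6. Take partner A first: the calculation places the HOMO of partner A at -6.6 eV at B3LYP-D3(BJ)/def2-SVP and the LUMO of partner A at -2.8 eV at B3LYP-D3(BJ)/def2-SVP. Now partner B, which has the HOMO of partner B at -6.4 eV at B3LYP-D3(BJ)/def2-SVP and the LUMO of partner B at 0.1 eV at B3LYP-D3(BJ)/def2-SVP. You have two ways to pair a filled orbital with an empty one, so which pair lies closer? The gap from the HOMO of partner A to the LUMO of partner B at B3LYP-D3(BJ)/def2-SVP, 6.7 eV, is larger than the gap from the HOMO of partner B to the LUMO of partner A at B3LYP-D3(BJ)/def2-SVP, 3.6 eV. Keep that in mind, because we will come back to the electrons.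

Now write down the whole reaction as drawn: `O=[C:8]=[C:5](F)F.c1cc(C[C:2]#[CH:6])co1>>O=[C:8]1[C:5](F)(F)[C:2](Cc2ccoc2)=[CH:6]1`. As drawn, from left to right, this step is a [2+2] cycloaddition of a ketene with an alkyne to a cyclobutenone.

What has to happen? Read it off the drawing. Two bonds form, C5-C2 and C8-C6. C5-C8 drops to a single bond, and C6-C2 goes from a triple bond in partner B to a double bond in the product. The product carries a four-membered ring. And what sits on the reacting atoms? C5 bears two fluorines, C8 bears the oxygen, C6 bears a hydrogen, and C2 bears a methylene group that leads to the furan ring. That leaves you with some open questions. Do the two new bonds grow at the same pace? Does anything sit between the two ends of the path? How much charge moves, and in which direction?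

Go to the transition state. How far apart are the reacting atoms there? The optimised structure has C5-C2 at 2.81 Å and C8-C6 at 1.96 Å at the transition state. For comparison, the product end has C5-C2 measuring 1.52 Å at the product end of the path and C8-C6 measuring 1.49 Å.

How far has each bond come? You need one convention here: the charges are IAO charges and the bond orders are of Wiberg's kind, in the IAO basis, at B3LYP-D3(BJ)/def2-SVP. C8-C6 has made 34% of its change in bond order at the transition state, while C5-C2 has made 7% of its change in bond order. Along the path C8-C6 changes before C5-C2. And the bonds that were already there? The saddle point has C5-C8 with a bond order of 1.51 at the transition state and C6-C2 with a bond order of 2.49. Where does this point lie between the two ends? The transition state is early. Is there an intermediate to look for? The path runs in two stages through a single transition state, with no minimum between them.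

Back to the electrons, then. Which way have they gone? Partner A has taken up 0.23 e of charge at the transition state, and partner B has given up 0.23 e of charge at the transition state.

How high is the climb? For the energies, take this convention: unless something else is named, an energy here is a free energy (low modes after Grimme, 1 M) at ωB97M-V/def2-TZVP on geometries from B3LYP-D3(BJ)/def2-SVP in the gas phase and a barrier is counted from the complex of the two partners. The step costs a barrier of 10.5 kcal/mol above the complex of the two partners, in free energy (low modes after Grimme, 1 M) at ωB97M-V/def2-TZVP//B3LYP-D3(BJ)/def2-SVP in the gas phase. And where does it end? The calculation arrives at a reaction energy that comes to -64.7 kcal/mol between the minima at the two ends of the path, in free energy (low modes after Grimme, 1 M) at ωB97M-V/def2-TZVP//B3LYP-D3(BJ)/def2-SVP in the gas phase.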